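Student: How high is the barrier when an alkoxide displaces bromide from a methyl group, and what does the transition state look like?

Let us begin with what a forecaster had in hand and what it lacked. It saw the two drawn molecules, the list of bonds that change, the method and the medium. It saw no energy, no optimised length, no charge. The reaction as drawn is `CC(C)[O-:4].[CH3:2][Br:9]>>CC(C)[O:4][CH3:2].[Br-:9]`. To fix names, partner A is `CC(C)[O-:4]`, which bears O4, and partner B is `[CH3:2][Br:9]`, which bears C2 and Br9. The oxygen O4 carries the formal negative charge, and C2 is a methyl carbon that holds three hydrogens and the bromine. The new bond is O4-C2, which forms. The other bond on the list is C2-Br9, which breaks, and the bromine leaves as an anion.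

From these drawings the forecaster reasoned that the oxygen would come in on the side of the methyl carbon opposite the bromine. It expected an open approach to a carbon that bears only hydrogens besides the leaving atom. The forecaster thought the branching of the alkoxide would matter little, since it stands one atom away from the attacking oxygen. The forecaster judged the anion to be strongly basic, and it expected the anion to stay reactive in a polar medium that only screens its charge. Bromide was thought to be a good leaving group. Counting from a complex in which the two partners already lie side by side, the forecaster expected a moderate barrier. For the geometry the forecaster argued that a strong anionic nucleophile and a good leaving group should share the charge between oxygen and bromine. It pictured both changing bonds stretched by comparable fractions, and the forecaster concluded that the transition state would be central.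

Now to the calculation, starting with geometry. On the shape of the path, the path runs in one stage. The three reacting atoms at the saddle point make an angle O4-C2-Br9 of 178° at the transition state. For the bond to oxygen, the optimised structure has O4-C2 at 2.31 Å at the transition state, against O4-C2 at 1.41 Å at the product end of the path. On this distance, the blind forecast of 2.00 Å for O4-C2 at the transition state is 0.31 Å shorter than the calculated value. The bond to bromine begins as C2-Br9 at 1.97 Å at the reactant end of the path, and the saddle point shows C2-Br9 at 2.23 Å at the transition state. The forecast of 2.45 Å for C2-Br9 is 0.22 Å longer than the calculated value.

Lengths alone are one way to ask how far a bond has changed; bond orders are another. A word on definitions: the bond orders are of Wiberg's kind, in the IAO basis and the charges are IAO charges, at B3LYP-D3(BJ)/ma-def2-SVP (no p functions on hydrogen). The saddle point has O4-C2 with a bond order of 0.23 at the transition state and C2-Br9 with a bond order of 0.69. Expressed as progress, O4-C2 has covered 24% of the way to its product bond order, and C2-Br9 has covered 30% of the way to its product bond order. Averaged, the two forming and breaking bonds have made 27% of their change in bond order on average. The charges can be followed atom by atom. The oxygen goes from O4 with a charge of -1.02 e at the reactant end of the path to O4 with a charge of -0.86 e at the transition state. The bromine goes from Br9 with a charge of -0.12 e at the reactant end of the path to Br9 with a charge of -0.45 e at the transition state. As to where the saddle point lies along the path: the blind forecast that the transition state would be central does not hold: the saddle point is early.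

Your question about height needs a convention before any energy is named: unless something else is named, an energy here is a free energy (harmonic, 1 M) at ωB97M-V/def2-TZVP on geometries from B3LYP-D3(BJ)/ma-def2-SVP (no p functions on hydrogen) in a conductor-like polarizable continuum model of acetonitrile, and a barrier is counted from the complex of the two partners; the geometries were optimised in that medium too. Between the two ends, the computed path has a reaction energy in free energy (harmonic, 1 M) between the minima at the two ends of the path at ωB97M-V/def2-TZVP//B3LYP-D3(BJ)/ma-def2-SVP (no p functions on hydrogen) in a conductor-like polarizable continuum model of acetonitrile that comes to -49.5 kcal/mol. Splitting the electronic barrier into parts, the electronic distortion energy of partner B at B3LYP-D3(BJ)/ma-def2-SVP (no p functions on hydrogen) in a conductor-like polarizable continuum model of acetonitrile, 8.1 kcal/mol, is larger than that of partner A, 0.0 kcal/mol. Set beside this cost is an electronic interaction energy of -5.4 kcal/mol between the two distorted partners at the transition state at B3LYP-D3(BJ)/ma-def2-SVP (no p functions on hydrogen) in a conductor-like polarizable continuum model of acetonitrile. The climb itself comes out as an 8.7 kcal/mol barrier in free energy (harmonic, 1 M) above the complex of the two partners at ωB97M-V/def2-TZVP//B3LYP-D3(BJ)/ma-def2-SVP (no p functions on hydrogen) in a conductor-like polarizable continuum model of acetonitrile. For the height, then, the blind forecast of 14.0 kcal/mol for the barrier in free energy (harmonic, 1 M) above the complex of the two partners at ωB97M-V/def2-TZVP//B3LYP-D3(BJ)/ma-def2-SVP (no p functions on hydrogen) in a conductor-like polarizable continuum model of acetonitrile lies 5.3 kcal/mol over the calculated value.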